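The 3-pyridyl member: `O=[C:4]1[CH2:8][C@@:5](c2cccnc2)(C(F)(F)F)[O:7]1>>O=[C:4]=[CH2:8].FC(F)(F)[C:5](c1cccnc1)=[O:7]`. The acetoxymethyl member: `CC(=O)OC[C@:5]1(C(F)(F)F)[CH2:8][C:4](=O)[O:7]1>>CC(=O)OC[C:5](C(F)(F)F)=[O:7].O=[C:4]=[CH2:8]`.

As drawn, from left to right, either reaction is a [2+2] cycloreversion of a beta-lactone to a ketene and a carbonyl compound.

The 3-pyridyl member and the acetoxymethyl member share one core: a four-membered beta-lactone ring with a trifluoromethyl group on its quaternary carbon. In the labelled drawings the ring runs through the carbonyl carbon C4, the methylene carbon C8, the quaternary carbon C5 and the ring oxygen O7, with O7 bonded to C4. C4 also carries the exocyclic carbonyl oxygen, and C8 bears two hydrogens. No bond forms between atoms that stand apart in the reactant. Two ring bonds break in each reaction, C8-C5 and O7-C4. Of the ring bonds that stay, C8-C4 rises to a double bond. C5-O7 rises to a double bond as well. One product is common to both reactions: ketene, made of C4, C8 and the exocyclic oxygen.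

The one changed group is the other substituent on C5, so it sits directly on a reacting atom, one end of C8-C5. In the 3-pyridyl member this substituent is a pyridine ring, joined to C5 through the ring carbon meta to the ring nitrogen. In the acetoxymethyl member it is a methylene carbon that carries the oxygen of an acetate ester. The second product keeps this group: a trifluoromethyl ketone with C5 as its carbonyl carbon and O7 as its carbonyl oxygen.

Gaps of 1.0 kcal/mol or less are left uncalled; for either member a barrier is the height above the reactant at its lowest located minimum; all barriers here come from one level, B3LYP-D3(BJ)/def2-SVP, in the gas phase; one set of geometries, from B3LYP-D3(BJ)/def2-SVP, serves both kinds of energy, and the harmonic frequencies come from there too; a free energy here means 298.15 K and an ideal gas at 1 atm for every molecule.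

In electronic energy one finds a barrier of 53.3 kcal/mol for the 3-pyridyl member and of 54.5 kcal/mol for the acetoxymethyl member; the 3-pyridyl member's is the lower by 1.2 kcal/mol.

In free energy the calculation gives 50.0 kcal/mol for the 3-pyridyl member and 51.0 kcal/mol for the acetoxymethyl member; with 1.0 kcal/mol between the two, the barriers are too close to call.

The 3-pyridyl member's barrier moves by -3.3 kcal/mol from electronic energy to free energy, the acetoxymethyl member's by -3.5 kcal/mol; the acetoxymethyl member's barrier less the 3-pyridyl member's makes a gap of +1.2 kcal/mol before the change and of +1.0 kcal/mol after, a move of 0.2 kcal/mol.

Over 170 counted pairs, made of 138 reactions of this class, a gap moves by 0.5 kcal/mol in the median where a barrier moves by 3.4 kcal/mol (sizes alone), and by 0.8 kcal/mol or less in eight pairs of ten; of the 129 pairs whose gap is called in electronic energy, the order in free energy is the same in 115, the reverse in none and too close to call in 14; the count takes in this pair too.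

With a further pair of the class in view, the gap in electronic energy stands for the gap in free energy, give or take 0.8 kcal/mol in eight cases of ten; a single barrier is another matter: its median move, 3.4 kcal/mol, is at least twice the gap's, 0.5 kcal/mol; what is counted is what the change of the kind of energy does to a pair's gap, not the error of the harmonic treatment.

Worked on this pair: a move of 0.2 kcal/mol, within the allowance of 0.8 kcal/mol; and the order that is called in electronic energy cannot be called in free energy.

How often such an estimate holds was counted on some computed cases of the class; for further cases it may hold less often.

Outside that comparison, on the same geometries, the more reliable ωB97M-V/def2-TZVP gives electronic barriers of 58.5 kcal/mol for the 3-pyridyl member and 54.3 kcal/mol for the acetoxymethyl member. By those values the acetoxymethyl member has the lower barrier, the reverse of the order found above. In free energy, by the same corrections as above, they become 55.2 kcal/mol for the 3-pyridyl member and 50.8 kcal/mol for the acetoxymethyl member, so there the acetoxymethyl member has the lower barrier.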